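`COC(=O)[C:8]1=[C:9](C2OCCO2)[N:7](C)[C:4](=[O:6])[C:1]1=O>>COC(=O)[C:8](/[C:9](C1OCCO1)=[N:7]/C)=[C:1]=O.[C-:4]#[O+:6]`

`COC(=O)[C:8]1=[C:9](C(F)(F)F)[N:7](C)[C:4](=[O:6])[C:1]1=O>>COC(=O)[C:8](/[C:9](C(F)(F)F)=[N:7]/C)=[C:1]=O.[C-:4]#[O+:6]`

As drawn, from left to right, either reaction is a loss of carbon monoxide from a pyrrole-2,3-dione to an imidoylketene.

The two structures differ at one position, the group on C9: a 1,3-dioxolan-2-yl group in the 1,3-dioxolan-2-yl member, a trifluoromethyl group in the trifluoromethyl member. The 1,3-dioxolan-2-yl group is a saturated five-membered ring with two oxygen atoms, attached through the carbon that stands between them. The trifluoromethyl group is one carbon bearing three fluorine atoms. The rest of the drawing is common to both reactants. Each is built on a five-membered ring of four carbons and one nitrogen. That ring runs C1, C4, N7, C9, C8 and back to C1. C1 is a ketone carbon, C4 is an amide carbonyl carbon with its oxygen O6, N7 bears a methyl group, and C8 bears a methyl ester and is double-bonded to C9.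

In both reactions two bonds break, N7-C4 and C4-C1, and C4 leaves the ring with O6 as carbon monoxide. As drawn, N7-C9 rises to a double bond, C1-C8 rises to a double bond, C4-O6 rises to a triple bond, and C8-C9 drops to a single bond. The changed group sits on C9, which keeps its three neighbours and is bonded directly to N7, one end of a breaking bond. The second product of each member is an open chain: a ketene at C1 and C8, with the ester still on C8, joined to an imine at C9 and N7 that carries the changed group on its carbon.

A gap is called only where it is larger than 1.0 kcal/mol; each structure is the one optimised at B3LYP-D3(BJ)/def2-SVP, whatever the level of its energy; all barriers here are electronic energies in the gas phase; both members' barriers are counted from the reactant at its lowest located minimum.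

At B3LYP-D3(BJ)/def2-SVP, the 1,3-dioxolan-2-yl member has a barrier of 48.0 kcal/mol and the trifluoromethyl member one of 43.3 kcal/mol: the two lie 4.7 kcal/mol apart, and the trifluoromethyl member has the lower barrier.

For the 1,3-dioxolan-2-yl member the barrier at ωB97M-V/def2-TZVP is 45.6 kcal/mol, for the trifluoromethyl member it is 41.1 kcal/mol: the trifluoromethyl member has the lower one, by 4.5 kcal/mol.

With the change of level the 1,3-dioxolan-2-yl member's barrier moves by -2.4 kcal/mol and the trifluoromethyl member's by -2.2 kcal/mol: the gap (the trifluoromethyl member's barrier less the 1,3-dioxolan-2-yl member's) goes from -4.7 kcal/mol to -4.5 kcal/mol and so moves by 0.2 kcal/mol.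

Across 202 counted pairs of 139 reactions in this class, a barrier's move has a median size of 2.7 kcal/mol, a gap's move one of 0.5 kcal/mol, and eight of ten gaps move by no more than 1.0 kcal/mol; the order that is called at B3LYP-D3(BJ)/def2-SVP, in 139 pairs, stands at ωB97M-V/def2-TZVP in 118, is turned round in none and is too close to call in 21; this pair is one of those counted.

For a further pair of this class, the gap at B3LYP-D3(BJ)/def2-SVP stands for the gap at ωB97M-V/def2-TZVP, give or take 1.0 kcal/mol in eight cases of ten; against a gap's 0.5 kcal/mol, a barrier's own median move is 2.7 kcal/mol: twice as much or more; how true either level is lies outside these numbers.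

Here the gap moves by 0.2 kcal/mol and so lies within the 1.0 kcal/mol that eight of ten keep; the order of the two holds, with the trifluoromethyl member the lower at B3LYP-D3(BJ)/def2-SVP as at ωB97M-V/def2-TZVP.

How often such an estimate holds was counted on some computed cases of the class; for further cases it may hold less often.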